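Start with the structures as drawn: `CS[C:7](=[S:8])[O:3][CH2:1]/[CH:9]=[CH:6]/c1ccc([N+](=O)[O-])cc1>>CS[C:7]([S:8][C@H:6](c1ccc([N+](=O)[O-])cc1)[CH:9]=[CH2:1])=[O:3]`. What sits on the reacting atoms? C7 carries the methylthio group, the doubly bonded S8 and O3. O3 is joined to the methylene carbon C1. C1 stands next to C9, and C9 is double-bonded to C6, which carries the para-nitrophenyl ring. Now compare the two sides. S8-C6 forms and O3-C1 breaks. C7-O3 rises to a double bond, and so does C1-C9. S8-C7 drops to a single bond, and so does C9-C6. As drawn, from left to right, this step is a [3,3] rearrangement of an O-allylic thiono compound to the S-allylic thiolo compound, drawn as one step. At the saddle point of the calculation, the reacting atoms form a ring of six atoms, in the boat form.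

So how high is the barrier? And when you say "the barrier", which number do you mean? Let us fix the convention: unless something else is named, barriers are counted from the reactant at its lowest located minimum and given in electronic energy, in the gas phase, at ωB97M-V/def2-TZVP//B3LYP-D3(BJ)/def2-SVP. On that count, the calculation gives a barrier that comes to 30.8 kcal/mol in electronic energy above the reactant at its lowest located minimum at ωB97M-V/def2-TZVP//B3LYP-D3(BJ)/def2-SVP in the gas phase.

Now go through the kinds of energy. Take in the zero-point energy and the step has a barrier that comes to 29.1 kcal/mol in electronic energy with zero-point energy above the reactant at its lowest located minimum at ωB97M-V/def2-TZVP//B3LYP-D3(BJ)/def2-SVP in the gas phase. What about enthalpy? The enthalpy of activation is the enthalpy of the saddle point minus the enthalpy of the starting minimum, each being the electronic energy plus zero-point energy, thermal energy and the pressure-volume term. Here you get a barrier that comes to 28.9 kcal/mol in enthalpy above the reactant at its lowest located minimum at ωB97M-V/def2-TZVP//B3LYP-D3(BJ)/def2-SVP in the gas phase. At B3LYP-D3(BJ)/def2-SVP in the gas phase, enthalpy in place of electronic energy lowers the barrier, counted from the reactant at its lowest located minimum, by 1.9 kcal/mol.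

Free energy comes next, and the step has a barrier that comes to 30.2 kcal/mol in free energy (harmonic, 1 atm) above the reactant at its lowest located minimum at ωB97M-V/def2-TZVP//B3LYP-D3(BJ)/def2-SVP in the gas phase. Treat the low modes separately and you arrive at a barrier that comes to 29.8 kcal/mol in free energy (low modes after Grimme, 1 atm) above the reactant at its lowest located minimum at ωB97M-V/def2-TZVP//B3LYP-D3(BJ)/def2-SVP in the gas phase. And the standard state? The harmonic treatment gives a barrier that comes to 30.2 kcal/mol in free energy (harmonic, 1 M) above the reactant at its lowest located minimum at ωB97M-V/def2-TZVP//B3LYP-D3(BJ)/def2-SVP in the gas phase, and the low-mode treatment gives a barrier that comes to 29.8 kcal/mol in free energy (low modes after Grimme, 1 M) above the reactant at its lowest located minimum at ωB97M-V/def2-TZVP//B3LYP-D3(BJ)/def2-SVP in the gas phase.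

From where is all this counted? So far, from the reactant at its lowest located minimum. The minimum at the reactant end of the path is a starting point of its own, and from it you have a barrier that comes to 30.8 kcal/mol in electronic energy above the minimum at the reactant end of the path at ωB97M-V/def2-TZVP//B3LYP-D3(BJ)/def2-SVP in the gas phase.

Where does the step lead? The step shows a reaction energy that comes to -6.6 kcal/mol in electronic energy between the minima at the two ends of the path at ωB97M-V/def2-TZVP//B3LYP-D3(BJ)/def2-SVP in the gas phase. It also shows a reaction energy that comes to -4.0 kcal/mol in electronic energy between the minima at the two ends of the path at B3LYP-D3(BJ)/def2-SVP in the gas phase.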